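Notes to self, reactant end, every bond still as drawn on the left: `CC(=O)/[CH:1]=[N+:3](/C)[O-:2].c1coc(C[C:9]#[CH:6])n1>>CC(=O)[C@@H:1]1[N:3](C)[O:2][C:9](Cc2ncco2)=[CH:6]1`. The step drawn here, read from left to right, is a 1,3-dipolar cycloaddition of a nitrone to an alkyne.

Go through the partners atom by atom. In `CC(=O)/[CH:1]=[N+:3](/C)[O-:2]`, C1 carries a hydrogen and an acetyl group and is double-bonded to N3. N3 has the positive formal charge and bears a methyl group and O2, and O2 has the negative formal charge. In `c1coc(C[C:9]#[CH:6])n1`, a triple bond joins the terminal carbon C6 to C9, and C9 bears a methylene group that links it to a five-membered ring with one oxygen and one nitrogen in it.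

Now read across to `CC(=O)[C@@H:1]1[N:3](C)[O:2][C:9](Cc2ncco2)=[CH:6]1`. Two bonds form, C1-C6 and O2-C9, and they close a five-membered ring of C1, C6, C9, O2 and N3. C1-N3 drops to a single bond. C6-C9, triple on the left, stands double on the right. On the right, N3 and O2 carry no formal charge. C1 holds C6, N3, its hydrogen and the acetyl group; C9 holds O2, C6 and the methylene group; C6 keeps its hydrogen.

Two things to pin down along the path: the place of the transition state and its height. For the energies: what follows is electronic energy at B3LYP-D3(BJ)/def2-SVP in the gas phase, with each barrier counted from the complex of the two partners, wherever nothing else is named. For the bonds: bond orders are Wiberg bond orders in the IAO basis and charges are IAO charges.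

Take C1-C6 and O2-C9: the point at 25% of the stretch of the path in which the bonds change has an electronic energy at B3LYP-D3(BJ)/def2-SVP in the gas phase of 13.4 kcal/mol above the complex of the two partners, with 2.33 Å for C1-C6 (bond order 0.18), 2.24 Å for O2-C9 (0.17).

Where does the transition state lie? The transition state is reached at 41% of the stretch of the path in which the bonds change.

How high is it? The calculation arrives at a barrier that comes to 15.9 kcal/mol in electronic energy above the complex of the two partners at B3LYP-D3(BJ)/def2-SVP in the gas phase. Beside it stands a barrier that comes to 17.3 kcal/mol in electronic energy above the complex of the two partners at ωB97M-V/def2-TZVP//B3LYP-D3(BJ)/def2-SVP in the gas phase.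

How far have the two forming bonds come at that saddle point? At the transition state the two forming bonds stand, on average, at 33% of their change in bond order; under 40% counts as early and over 60% as late, so it is early; the per cent of the stretch measures something else, the place on the way. Along the path the bonds change in one stage.

The reacting atoms form a ring of five atoms in the transition state. Its shape is s-trans: the carbonyl group on C1 has its oxygen on the side of its bond to C1 away from the double bond C1-N3.

Back to C1-C6 and O2-C9: the point at 49% of the stretch of the path in which the bonds change has an electronic energy at B3LYP-D3(BJ)/def2-SVP in the gas phase of 15.0 kcal/mol above the complex of the two partners, with 2.07 Å for C1-C6 (bond order 0.46), 2.01 Å for O2-C9 (0.42).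

From the point at 49% of that stretch the energy has 53.8 kcal/mol yet to fall to the minimum at the product end of the path. For the step as a whole there is a reaction energy that comes to -38.8 kcal/mol in electronic energy between the minima at the two ends of the path at B3LYP-D3(BJ)/def2-SVP in the gas phase.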